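In `[H]/N=[C:7](\C)[CH2:3]C[C:9](O)=[O:5]>>[H]/N=[C:7](\C)[O:5][C:9]1(O)C[CH2:3]1`, the bonds to be made are C3-C9 and C7-O5, and the bond to be broken is C3-C7. The bonds that change in this step: a carbon-carbon bond forms, a carbon-oxygen bond forms, a carbon-carbon bond breaks and a carbon-oxygen double bond becomes a single bond; the members of its class, steps that start from one molecule, drawn from two public data sets and recomputed here, share this pattern. For the class it counts which bonds change and which of them share an atom, nothing else in the molecule; no member has more than 10 non-hydrogen atoms.

What is the starting molecule? It is an open carbon chain that carries an imine group and ends in a carboxylic acid group. C7 is the imine carbon: it bears a methyl group, a double bond to a nitrogen that carries one hydrogen, and the methylene carbon C3. One further methylene links C3 to C9, the acid carbon, which bears a hydroxyl group and the doubly bonded O5.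

Which atoms make up the ring at the saddle point? C3, C7, O5 and C9 are the reacting atoms, and they form a ring of four atoms there.

What is new in the product? C3-C9 closes a three-membered carbon ring of C3, C9 and the linking methylene. C9 is a ring atom that now bears the hydroxyl group and O5, the latter by a single bond. C7 now bears O5 in place of C3, and O5 joins it to the ring.

The two barriers told here count from the minimum at the reactant end of the path; in this class one molecule passes through the saddle point; all at B3LYP-D3(BJ)/def2-SVP in the gas phase, the geometries and harmonic frequencies too. The zero-point energy is the vibrational energy left at absolute zero; the saddle point's share less the starting point's is added to the electronic barrier.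

With zero-point energy the barrier of this step reads 93.5 kcal/mol, in electronic energy 96.1 kcal/mol: they differ by the correction, -2.6 kcal/mol. The class is counted over 118 steps: their median correction is -2.3 kcal/mol, and four in five of them fall between -3.8 kcal/mol and -1.5 kcal/mol; the step told here lies inside that range.

With 2.3 kcal/mol taken off, the electronic barrier met the barrier with zero-point energy within 1.5 kcal/mol in at least four of five counted steps; the same serves for a further step of the class. 96.1 kcal/mol less 2.3 kcal/mol leaves 93.8 kcal/mol; computed: 93.5 kcal/mol; the gap, 0.3 kcal/mol, lies inside the margin.

How often such an estimate holds was counted on some computed cases of the class; for further cases it may hold less often.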